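What happens at the reacting atoms of this step, and how far along its path does the saddle point lie compared with other steps of its class?

Start at the reactant end of the path, before any bond has started to change, and read the reaction as drawn: `CCC[C:5]#[N+:1][S-:4].c1cncc([C:9]#[CH:7])c1>>CCC[c:5]1[n:1][s:4][cH:7][c:9]1-c1cccnc1`. The step drawn here, read from left to right, is a 1,3-dipolar cycloaddition of a nitrile sulfide to an alkyne.

Take the left side one molecule at a time. The nitrile sulfide is `CCC[C:5]#[N+:1][S-:4]`. Its reacting atoms are C5, N1 and S4, joined in a row: C5 is triple-bonded to N1, and N1 is bonded to S4. N1 bears a formal plus charge and S4 a formal minus charge. C5 carries a propyl group, an unbranched chain of three carbons, and this is the one substituent on the molecule. N1 has no group of its own, and S4 is the end of the molecule, with nothing further attached to it.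

The alkyne is `c1cncc([C:9]#[CH:7])c1`. Its reacting atoms are C9 and C7, joined by a triple bond. C7 is the terminal carbon and carries one hydrogen. C9 carries a pyridine ring, attached through a ring carbon that is separated from the ring nitrogen by one further carbon. The ring nitrogen itself takes no part in the bond changes drawn here.

Now follow the labels across the arrow. C5 meets C9, and S4 meets C7. C5-C9 forms and S4-C7 forms, in the same step. Two bonds form, then, and none of the drawn bonds breaks. C5-N1 and C9-C7 both remain as bonds, drawn as triple bonds on the left and as ring bonds on the right.

The product is `CCC[c:5]1[n:1][s:4][cH:7][c:9]1-c1cccnc1`. It has a new five-membered ring, made of three carbons, one nitrogen and one sulfur, and it carries no formal charges. The pyridine ring is attached to this new ring by a single bond. In the product, C5 bears the propyl group and C9 bears the pyridine ring, so these two groups sit on neighbouring ring atoms. C7 keeps its hydrogen and is bonded to S4, and N1 lies between C5 and S4 with no group on it.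

A bond's progress is the share made of its change in Wiberg bond order from end to end of the path; the energies, electronic, in the gas phase, at B3LYP-D3(BJ)/def2-SVP, count from the complex of the two partners. The barrier comes to 14.2 kcal/mol, the reaction energy to -69.7 kcal/mol. The saddle point has C5-C9 at 2.40 Å (bond order 0.21) and S4-C7 at 2.55 Å (bond order 0.30). The 205 steps of its class, computed alike, have a median of 18% for how far the two forming bonds have come at the saddle point, and eight of ten lie between 16% and 20%; here it is 21% on the mean: this step lies at the upper edge of that span, within a point of its end. Of these steps the half with a reaction energy of -75.4 kcal/mol or under has its saddle points at a median of 17%, the other half at 19%: in this class the bonds have come less far at the saddle points of the more downhill steps; this step is of the less downhill half. From class to class: of the 87 classes computed alike, the third whose median reaction energies are the most downhill (-107.9 kcal/mol to -31.5 kcal/mol) has its classes' saddle points at a median of 27%, the middle third 39%, the third at the uphill end (-9.5 kcal/mol to +39.7 kcal/mol) 51%; this step's class, at -75.4 kcal/mol, is of the first third; for related steps textbooks know this direction, the more downhill the earlier the saddle point, as the Hammond postulate. On a next step of this step's class allow for 2 points to either side of the class's median: eight of ten or more of its steps lie within that; less far the more downhill that next step is. With the geometries unchanged, a better level, ωB97M-V/def2-TZVP, gives this step a reaction energy of -77.6 kcal/mol. At ωB97M-V/def2-TZVP the median reaction energy for this step's class would be about -83 kcal/mol in place of -75.4 kcal/mol.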